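`O=[N+]([O-])c1ccc([N+:7]([CH-:8][CH:9]=[CH2:5])=[CH2:2])cc1`

Drawing first: N7 carries an aryl ring with a nitro group para to it, and two carbons besides, C2, a methylene end double-bonded to N7, and C8, which bears one hydrogen and the vinyl group made of C9 and C5: `O=[N+]([O-])c1ccc([N+:7]([CH-:8][CH:9]=[CH2:5])=[CH2:2])cc1>>O=[N+]([O-])c1ccc([N:7]2[CH:8]=[CH:9][CH2:5][CH2:2]2)cc1`. The step drawn here, read from left to right, is a 1,5-electrocyclisation of a C-vinyl azomethine ylide.

On the left stands an open-chain ylide. N7 has a formal plus charge and C8 a formal minus charge, and the reacting chain is C2, N7, C8, C9, C5 in that order. Its two ends, C2 and C5, each bear two hydrogens and no other group, and C9 bears one hydrogen. On the right stands a neutral ring compound: N7 and C8 carry no formal charge, and N7, C8, C9, C5 and C2 make up a five-membered ring with the aryl ring on N7. The new bond is C2-C5, which joins the two methylene ends, and no bond is gone outright. N7-C2 drops to a single bond. C9-C5 drops to a single bond. C8-C9 rises to a double bond, and that double bond is the only one in the ring, with C8 attached directly to N7.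

One set of geometries, optimised at B3LYP-D3(BJ)/def2-SVP, serves both levels; the comparison is of electronic energies in the gas phase; reaction energies are differences between the reactant and the product, each at its lowest located minimum. This step's reaction energy is -47.6 kcal/mol at B3LYP-D3(BJ)/def2-SVP and -44.8 kcal/mol at B3LYP-D3(BJ)/def2-TZVP: a shift of +2.8 kcal/mol. Among the 124 steps counted for this class, the shift has a median of +2.9 kcal/mol, eight of ten from +2.3 kcal/mol to +3.9 kcal/mol; this step, one of those counted, lies inside that span. For a further step in this class, add 2.9 kcal/mol to its reaction energy at B3LYP-D3(BJ)/def2-SVP to estimate the one at B3LYP-D3(BJ)/def2-TZVP, allowing 1.0 kcal/mol, that span's farthest reach from its median; the margin is on the shift between the two levels alone, not on how accurate either level is. Applied to this step, the rule turns -47.6 kcal/mol into -44.7 kcal/mol (plus 2.9 kcal/mol); the value computed at B3LYP-D3(BJ)/def2-TZVP is -44.8 kcal/mol, 0.1 kcal/mol away, inside the margin.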